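In `[CH2:4]=[CH:7][CH:2]=[CH2:9].C[N:8]=[O:3]>>C[N:8]1[CH2:4][CH:7]=[CH:2][CH2:9][O:3]1`, C4-N8 and C9-O3 are the two bonds to be made; which bonds are given up?

As drawn, from left to right, this step is a hetero-Diels-Alder reaction of a diene with a heterodienophile.

What are the molecules on the left? The diene is butadiene, a chain of four carbons in the order C4, C7, C2, C9, with C4-C7 and C2-C9 drawn double. Its partner is nitrosomethane, in which N8 is double-bonded to O3.

What stands on the right? A single molecule, a ring of six atoms: N8, C4, C7, C2, C9 and O3.

Which bonds are gone? No pair of bonded atoms comes apart. C4-C7 drops to a single bond, as do C2-C9 and N8-O3, and C7-C2 rises to a double bond.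

What sits at the reacting atoms? C4 and C9 are methylene ends, N8 bears the methyl group, and O3 carries no substituent.

The two levels differ in how the energy is computed, not in the structures: the geometries are those of B3LYP-D3(BJ)/def2-SVP; electronic energies in the gas phase are used throughout; each reaction energy is taken between the separate, relaxed molecules of the two sides.

This step's reaction energy is -31.4 kcal/mol at B3LYP/def2-SVP and -36.1 kcal/mol at B3LYP-D3(BJ)/def2-SVP: a shift of -4.7 kcal/mol.

In this class, with 648 steps counted, the shift has its median at -6.7 kcal/mol; -8.3 kcal/mol to -5.1 kcal/mol holds eight of ten; this step, one of those counted, lies over that span.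

For a further step in this class, the reaction energy at B3LYP-D3(BJ)/def2-SVP is estimated as the one at B3LYP/def2-SVP less 6.7 kcal/mol, usually to within 1.6 kcal/mol (how far that span reaches from its median); that margin is on the change of level alone.

This step by the rule: -31.4 kcal/mol less 6.7 kcal/mol comes to -38.1 kcal/mol, against -36.1 kcal/mol at B3LYP-D3(BJ)/def2-SVP; the difference, 2.0 kcal/mol, is outside the margin.

How often such an estimate holds was counted on some computed cases of the class; for further cases it may hold less often.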